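Question: for the loss of methane from `CC(N)O`, which bonds change, what does the saddle point look like, and how high is the barrier?

Read the drawn structures before anything else. In the labelled reactant `O[CH:1]([NH2:8])[CH3:6]` the carbon C1 carries four substituents: a hydroxyl group, the amino nitrogen N8, the hydrogen H1 and the methyl carbon C6. On the product side stand `O[C-:1]=[NH2+:8]` and methane, `[CH4:6]`. Three bonds change as drawn. C1-H1 breaks. C1-C6 breaks. C6-H1 forms. Both groups that leave come off the same carbon, so C1 keeps only its oxygen and its nitrogen, and the drawing gives it a negative formal charge beside a positive one on N8. The reacting atoms C1, H1 and C6 make a ring of three atoms at the transition state.

What would one expect from the structures alone? The forecaster reasoned that the amino and hydroxyl groups next to C1 should stabilise the two-coordinate carbon of the product, and it thought that part of this help would be felt at the transition state. The forecaster pictured a tight three-centre arrangement in which H1 would have to bridge C1 and C6, so it expected a barrier that these two groups would keep under that of an unsubstituted alkane. For the geometry, the forecaster argued that C1-C6 would have to stretch a long distance before H1 could swing onto the methyl carbon. It thought that C6-H1 would remain clearly longer than a normal bond between carbon and hydrogen. The forecaster concluded that the carbon-carbon bond would be mostly broken while the new bond to hydrogen would be only partly made, so that C1-C6 should be the bond further along.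

Now the geometry of the three-membered ring. The calculation gives 1.25 Å for C6-H1 and 1.29 Å for C1-H1 and 1.83 Å for C1-C6 at the transition state. On the new bond to the methyl carbon: the forecast of 1.45 Å for C6-H1 was 0.20 Å too long. On the bond between the two carbons: the forecast of 2.10 Å for C1-C6 was 0.27 Å too long.

How far has each bond come? A word on terms: by bond order is meant the Wiberg bond order in the IAO basis, by charge the IAO charge, at B3LYP-D3(BJ)/def2-SVP on the data set's geometries. The calculation finds that C6-H1 has made 47% of its change in bond order at the transition state, that C1-H1 has made 50% of its change in bond order, and that C1-C6 has made 47% of its change in bond order. On the comparison of the two bonds to C6: the blind forecast that C1-C6 would be further along than C6-H1 at the transition state does not hold: C1-C6 and C6-H1 are about equally far along at the transition state. On the position of the saddle point between the two sides: the transition state is central. The bond to nitrogen is drawn double in the product, and the calculation gives a bond order of 1.12 for C1-N8 at the transition state. Where does the charge sit in the ring? The calculation gives H1 with a charge of 0.26 e, between C1 with a charge of -0.08 e and C6 with a charge of -0.38 e.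

Only now the energies, with the convention stated once: what follows is electronic energy at B3LYP-D3/TZVP in the gas phase wherever nothing else is named, with each barrier counted from the reactant as the data set optimised it on its own. The energies are the RGD1 data set's own, at B3LYP-D3/TZVP; the set assigned the saddle point to this reaction with a trained classifier and reports no path followed from it at a DFT level; bond orders and charges are ours, at B3LYP-D3(BJ)/def2-SVP on the data set's geometries. For the forward step the calculation gives a barrier of 107.2 kcal/mol in electronic energy at B3LYP-D3/TZVP in the gas phase (above the reactant as the data set optimised it on its own). On this height: the blind forecast of 68.0 kcal/mol for the barrier in electronic energy at B3LYP-D3/TZVP in the gas phase (above the reactant as the data set optimised it on its own) was 39.2 kcal/mol too low. Setting the two sides against each other, the calculation gives a 37.0 kcal/mol reaction energy in electronic energy at B3LYP-D3/TZVP in the gas phase (between the molecules of the two sides, each as the data set optimised it on its own). For the way back, methane adding to the two-coordinate carbon, the calculation gives a reverse barrier in electronic energy at B3LYP-D3/TZVP in the gas phase (above the separate products, each as the data set optimised it on its own) that comes to 70.2 kcal/mol.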